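Let us put the step on the board: `CCOC(=O)[C:2]#[N+:3][S-:8].C[C:5](C)=[CH:7]C=O>>CCOC(=O)[C:2]1=[N:3][S:8][C@@H:7](C=O)[C:5]1(C)C`. Two new bonds have to be made, C2-C5 and S8-C7. No bond is cut outright; C2-N3 drops to a double bond and C5-C7 drops to a single bond. Walking round from C2 we pass N3, S8, C7 and C5 and come back to C2, so a five-membered ring closes. The ester group stays on C2, the two methyl groups stay on C5, and the aldehyde group stays on C7, which also keeps its hydrogen. The step drawn here, read from left to right, is a 1,3-dipolar cycloaddition of a nitrile sulfide to an alkene.

Now we need the saddle point between these two sides. It is optimised at B3LYP-D3(BJ)/def2-SVP, along with the minima on both sides, and each further level we take up is a single point on those geometries. How high is the barrier at the geometry's own level? How far does the reaction energy reach there? And what does each further level make of these two quantities?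

What follows is electronic energy at B3LYP-D3(BJ)/def2-SVP in the gas phase wherever nothing else is named, with each barrier counted from the separated molecules. For the climb, the calculation gives a barrier in electronic energy above the separated molecules at B3LYP-D3(BJ)/def2-SVP in the gas phase that comes to 3.5 kcal/mol. For the step as a whole we write down a -41.5 kcal/mol reaction energy in electronic energy between the separate, relaxed molecules of the two sides at B3LYP-D3(BJ)/def2-SVP in the gas phase.

The names of the levels suggest an order. We begin by keeping the name of the functional and swapping the basis set. That entry on the board carries a barrier in electronic energy above the separated molecules at B3LYP-D3(BJ)/6-31G(d)//B3LYP-D3(BJ)/def2-SVP in the gas phase that comes to 3.8 kcal/mol. Beside it we note a -42.6 kcal/mol reaction energy in electronic energy between the separate, relaxed molecules of the two sides at B3LYP-D3(BJ)/6-31G(d)//B3LYP-D3(BJ)/def2-SVP in the gas phase. How far apart are the two barriers? Going from B3LYP-D3(BJ)/def2-SVP to B3LYP-D3(BJ)/6-31G(d)//B3LYP-D3(BJ)/def2-SVP, in electronic energy in the gas phase, moves the barrier, counted from the separated molecules, by 0.3 kcal/mol, which counts as about the same.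

Now a different functional comes up on the board. Here we find a barrier in electronic energy above the separated molecules at PBE0-D3(BJ)/def2-TZVP//B3LYP-D3(BJ)/def2-SVP in the gas phase that comes to 5.8 kcal/mol. The two sides of the step stand apart by a -49.9 kcal/mol reaction energy in electronic energy between the separate, relaxed molecules of the two sides at PBE0-D3(BJ)/def2-TZVP//B3LYP-D3(BJ)/def2-SVP in the gas phase. What is the shift? Going from B3LYP-D3(BJ)/def2-SVP to PBE0-D3(BJ)/def2-TZVP//B3LYP-D3(BJ)/def2-SVP, in electronic energy in the gas phase, raises the barrier, counted from the separated molecules, by 2.3 kcal/mol.

Two entries share a functional, and we take them one basis set after the other. The first of them has a barrier in electronic energy above the separated molecules at M06-2X/6-311+G(d,p)//B3LYP-D3(BJ)/def2-SVP in the gas phase that comes to 7.9 kcal/mol, and for the whole step it has a -50.0 kcal/mol reaction energy in electronic energy between the separate, relaxed molecules of the two sides at M06-2X/6-311+G(d,p)//B3LYP-D3(BJ)/def2-SVP in the gas phase. Going from B3LYP-D3(BJ)/def2-SVP to M06-2X/6-311+G(d,p)//B3LYP-D3(BJ)/def2-SVP, in electronic energy in the gas phase, raises the barrier, counted from the separated molecules, by 4.4 kcal/mol. The second has a barrier in electronic energy above the separated molecules at M06-2X/def2-TZVP//B3LYP-D3(BJ)/def2-SVP in the gas phase that comes to 9.7 kcal/mol, and for the whole step it has a -47.9 kcal/mol reaction energy in electronic energy between the separate, relaxed molecules of the two sides at M06-2X/def2-TZVP//B3LYP-D3(BJ)/def2-SVP in the gas phase. Going from B3LYP-D3(BJ)/def2-SVP to M06-2X/def2-TZVP//B3LYP-D3(BJ)/def2-SVP, in electronic energy in the gas phase, raises the barrier, counted from the separated molecules, by 6.2 kcal/mol.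

That leaves one entry. On the board it gets a barrier in electronic energy above the separated molecules at ωB97X-D/def2-SVP//B3LYP-D3(BJ)/def2-SVP in the gas phase that comes to 8.1 kcal/mol. Under it goes a -49.6 kcal/mol reaction energy in electronic energy between the separate, relaxed molecules of the two sides at ωB97X-D/def2-SVP//B3LYP-D3(BJ)/def2-SVP in the gas phase. One question remains open for this entry, the distance from our starting barrier. Going from B3LYP-D3(BJ)/def2-SVP to ωB97X-D/def2-SVP//B3LYP-D3(BJ)/def2-SVP, in electronic energy in the gas phase, raises the barrier, counted from the separated molecules, by 4.6 kcal/mol.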